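`COC(OC)[C:10](=[C:8]=[O:7])[C:9](C)=[O:2].[CH2:6]=[O:5]>>COC(OC)[C:10]1=[C:9](C)[O:2][CH2:6][O:5][C:8]1=[O:7]`

`COC(OC)[C:10](=[C:8]=[O:7])[C:9](C)=[O:2].C[CH:6]=[O:5]>>COC(OC)[C:10]1=[C:9](C)[O:2][C@H:6](C)[O:5][C:8]1=[O:7]`

Each of the two reactions drawn here, read from left to right, is a [4+2] cycloaddition of an alpha-oxoketene with a carbonyl compound to a 1,3-dioxin-4-one.

Single change: the hydrogen member has formaldehyde as its carbonyl partner and the methyl member has acetaldehyde, with one hydrogen on C6 swapped for a methyl group. The other partner is the same molecule in both: a ketene, with C8 double-bonded to O7 and to C10, where C10 also carries a dimethoxymethyl group and an acetyl group whose carbonyl is C9 and O2. C9 has a methyl of its own in both members; that one is not the variable. The ketene brings the four-atom stretch O2, C9, C10, C8, and the aldehyde brings C6 and O5. Two new bonds form: O2-C6 and C8-O5. No atom pair comes apart. O2-C9, C6-O5 and C10-C8 each drop to a single bond, and C9-C10 rises to a double bond. The varied group stands directly on C6, an atom that gains a bond. Each product is a six-membered ring of four carbons and two oxygens. Going round it: C10, C9, O2, C6, O5, C8, with O7 as the carbonyl oxygen on C8. In the hydrogen member C6 ends as a methylene between the two ring oxygens; in the methyl member it bears one hydrogen and the methyl group and is a stereocentre.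

Gaps of 1.0 kcal/mol or less are left uncalled; the barriers are told in electronic energy, in the gas phase; the energies at both levels rest on the geometries optimised at B3LYP-D3(BJ)/def2-SVP; both members' barriers are counted from the separated molecules.

The hydrogen member comes to a barrier of 7.3 kcal/mol at M06-2X/def2-TZVP, the methyl member to one of 6.9 kcal/mol, a gap of 0.4 kcal/mol: too close to call.

At ωB97M-V/def2-TZVP, the hydrogen member has a barrier of 6.2 kcal/mol and the methyl member one of 4.9 kcal/mol: the two lie 1.3 kcal/mol apart, and the methyl member has the lower barrier.

With the change of level the hydrogen member's barrier moves by -1.1 kcal/mol and the methyl member's by -2.0 kcal/mol; the gap, the methyl member's barrier less the hydrogen member's, goes from -0.4 kcal/mol to -1.3 kcal/mol: a move of 0.9 kcal/mol.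

With 628 pairs of 377 reactions of this class counted, by size, the median move is 1.3 kcal/mol for a barrier and 0.3 kcal/mol for a gap, and eight gaps of ten move by 0.6 kcal/mol or less; of the 302 pairs whose gap is called at M06-2X/def2-TZVP, the order is kept at ωB97M-V/def2-TZVP by 245, turned round by none and too close to call for 57; the count holds this pair too.

As for a further pair of this class, the gap at ωB97M-V/def2-TZVP is usually found within 0.6 kcal/mol of the gap at M06-2X/def2-TZVP; the barriers themselves move at least twice as far: 1.3 kcal/mol in the median against 0.3 kcal/mol; how true either level is lies outside these numbers.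

Here the gap moves by 0.9 kcal/mol and so lies beyond the 0.6 kcal/mol that eight of ten keep; too close to call at M06-2X/def2-TZVP, the pair's order is called at ωB97M-V/def2-TZVP: the methyl member has the lower barrier.

How often such an estimate holds was counted on some computed cases of the class; for further cases it may hold less often.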